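`[CH:4]#[N+:5][O-:1].C1C[C:8](=[O:9])C1>>C1C[C:8]2(C1)[O:1][N:5]=[CH:4][O:9]2`

`C=C[C:4]#[N+:5][O-:1].C1C[C:8](=[O:9])C1>>C=C[C:4]1=[N:5][O:1][C:8]2(CCC2)[O:9]1`

As drawn, from left to right, either reaction is a 1,3-dipolar cycloaddition of a nitrile oxide to a carbonyl group.

The hydrogen member and the vinyl member start from the same ketone, cyclobutanone, a four-membered carbon ring whose carbonyl carbon C8 carries O9. Their other partners share the same working part, the nitrile oxide unit: C4 is triple-bonded to N5, which bears the positive charge, and N5 holds O1, which bears the negative charge. The two ends of that unit, C4 and O1, join the two atoms of the carbonyl group. Two bonds form: C4-O9 and O1-C8. As drawn, nothing comes apart completely: C4-N5 drops to a double bond and O9-C8 drops to a single bond. The one change is the group on C4, a hydrogen in the hydrogen member and a vinyl group in the vinyl member. That group sits directly on a reacting atom, one that gains a new bond to oxygen. The vinyl group's own double bond is drawn unchanged on both sides. Each product is a neutral spiro compound: a five-membered ring of C4, N5, O1, C8 and O9 shares C8 with the cyclobutane ring, and C4 keeps its hydrogen or its vinyl group.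

A barrier means, for both members, the height above the separated molecules; one set of geometries, from B3LYP-D3(BJ)/def2-SVP, serves both kinds of energy, and the harmonic frequencies come from there too; every barrier below is computed at B3LYP-D3(BJ)/def2-SVP in the gas phase; no lower barrier is named where the two lie within 1.0 kcal/mol; for the free energies every molecule counts as an ideal gas at 1 atm and 298.15 K; two freely moving molecules have become one body at the saddle point, which trades translation and rotation for vibration, and the free energy counts this trade where the electronic energy does not.

The barriers in electronic energy are 14.4 kcal/mol for the hydrogen member and 9.9 kcal/mol for the vinyl member, a gap of 4.5 kcal/mol with the vinyl member as the lower.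

In free energy, the hydrogen member has a barrier of 27.9 kcal/mol and the vinyl member one of 24.1 kcal/mol; the vinyl member's is the lower by 3.8 kcal/mol.

The hydrogen member's barrier moves by +13.5 kcal/mol from electronic energy to free energy, the vinyl member's by +14.2 kcal/mol: the gap (the vinyl member's barrier less the hydrogen member's) goes from -4.5 kcal/mol to -3.8 kcal/mol and so moves by 0.7 kcal/mol.

Among 38 counted pairs that 39 reactions of the class form, by size, the median move is 13.4 kcal/mol for a barrier and 0.6 kcal/mol for a gap, and eight gaps of ten move by 1.4 kcal/mol or less; 33 of the pairs have a gap that is called in electronic energy: in free energy the order is kept in 28 of these, turned round in none and too close to call in 5; the class's count takes in this pair too.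

If a further pair of this class is in question, the gap in free energy is estimated as the gap in electronic energy, plus or minus 1.4 kcal/mol in eight cases of ten; the barriers themselves move at least twice as far: 13.4 kcal/mol in the median against 0.6 kcal/mol; what is counted is what the change of the kind of energy does to a pair's gap, not the error of the harmonic treatment.

This pair's gap moves by 0.7 kcal/mol, within the allowance of 1.4 kcal/mol; the pair's order holds: the vinyl member has the lower barrier in electronic energy and in free energy.

How often such an estimate holds was counted on some computed cases of the class; for further cases it may hold less often.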